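The bonds to be made and broken, by their atom labels, are read from the drawn step `C[CH:4]=[N+:7]=[N-:8].CC(C)[C:3]#[CH:1]>>CC(C)[C:3]1=[CH:1][N:8]=[N:7][C@H:4]1C`. As drawn, from left to right, this step is a 1,3-dipolar cycloaddition of a diazo compound to an alkyne. On the left stands diazoethane: C4 carries a methyl group and one hydrogen and is double-bonded to N7, which bears the formal positive charge, while the terminal N8 bears the formal negative charge. Beside it stands a terminal alkyne, in which C1 carries one hydrogen and is triple-bonded to C3, and C3 carries an isopropyl group. On the right stands a single neutral molecule with a five-membered ring, running C4, C3, C1, N8, N7. C4-C3 and N8-C1 are the new bonds, and no drawn bond breaks. C4-N7 drops to a single bond, and C3-C1 drops from triple to double. In the ring, C4 is a stereocentre with its methyl group and hydrogen, C3 bears the isopropyl group, C1 bears its hydrogen, and both nitrogens are free of substituents. By reaction energy is meant the difference between the separate, relaxed molecules of the two sides; the comparison is of electronic energies in the gas phase; both levels are run on one set of geometries, from B3LYP-D3(BJ)/def2-SVP. The reaction energy of this step is -53.9 kcal/mol at M06-2X/def2-TZVP, -58.5 kcal/mol at ωB97M-V/def2-TZVP: the reaction energy shifts by -4.6 kcal/mol. For this class (479 counted steps), the median shift is -5.3 kcal/mol and eight of ten fall between -6.2 kcal/mol and -4.4 kcal/mol; this step is among those counted and lies inside that span. As to a further step of the class, take 5.3 kcal/mol off its reaction energy at M06-2X/def2-TZVP to estimate the one at ωB97M-V/def2-TZVP, give or take 0.9 kcal/mol, as far as that span reaches from the median; the margin tells how well the one level can stand in for the other in this class, not how accurate either is. Worked on this step, -53.9 kcal/mol less 5.3 kcal/mol makes -59.2 kcal/mol, where ωB97M-V/def2-TZVP gives -58.5 kcal/mol, 0.7 kcal/mol away, inside the margin.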